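`[c:5]1([c:1](-[c:9]2[n:7]([CH:4](C)[CH3:11])c3c(C(N(c4c(ccc(Cl)c4)C)[C@H]3c3ccc(Cl)cc3C)=O)[cH:6]2)[cH:2]ccc1)[O:8]C`

Look at the bond C1-C9, the single bond that ties a methoxy-bearing benzene ring to a pyrrole ring, in this molecule: `[c:5]1([c:1](-[c:9]2[n:7]([CH:4](C)[CH3:11])c3c(C(N(c4c(ccc(Cl)c4)C)[C@H]3c3ccc(Cl)cc3C)=O)[cH:6]2)[cH:2]ccc1)[O:8]C`. The neural network potential OrbMol v2 produced energies and structures. The start and the end of this motion are drawn alike. The pyrrole ring is fused to a five-membered lactam ring, and that ring carries two benzene rings, each with a chlorine and a methyl group, one on its nitrogen and one on the ring carbon bearing a single hydrogen. Both sit away from the axis and stay out of this story. The step is a biaryl-type turn through the plane.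

What sits beside the axis? Next to the axis, C2 bears a hydrogen, C5 bears a methoxy group, C6 bears a hydrogen and N7 bears a branched alkyl carbon. That alkyl carbon, C4, is the centre of an isopropyl group; it carries H4 and the methyl carbon C11. H6 sits on C6, H2 sits on C2, and O8 is the methoxy oxygen on C5.

The drawing leaves questions open. How far does the benzene ring stand out of the pyrrole plane at each point? The twist about C1-C9 runs from about 65° through 6° at the top of the barrier to about 60°. Does the axis itself change? In the starting form C1-C9 is 1.48 Å, at the top of the barrier 1.49 Å, in the final form 1.48 Å. Which edge goes past which neighbour? At the top of the barrier C5 faces C6 and C2 faces N7. A second flat form, C5 beside N7, was left out. You can read that passage in one torsion as well: the torsion C5-C1-C9-N7 is 173° at the top of the barrier.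

Who comes nearest whom on the way through? Where C5 passes C6, the nearest approach is O8···H6 at 2.06 Å. Where C2 passes N7, H2···H4 closes to 1.70 Å at the top of the barrier. What does the ring's outer angle do? The angle C2-C1-C9 goes from 120° in the starting form to 124° at the top of the barrier and to 120° in the final form.

What does the isopropyl group do meanwhile? The group joined through N7-C4 turns as well. The torsion angle C9-N7-C4-C11 measures 154° at the top of the barrier. The potential approximates ωB97M-V/def2-TZVPD.

What does the turn cost you? Gas-phase electronic energy is meant, measured from the first minimum, except where stated. The passage takes an 11.8 kcal/mol barrier in electronic energy, and a barrier of 13.6 kcal/mol in free energy at 298 K, low modes treated after Grimme stands beside it. The path started from a single starting conformer. How do the two ends compare? The end minus the start comes to 0.4 kcal/mol in electronic energy, and the two count as level. The free energy of the step at 298 K comes to 0.2 kcal/mol.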